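Two small molecules stand on the left of `[H]/[N:8]=[CH:7]\C(=C)C.C[O:5][CH3:1]>>C=C(C)[CH:7]([NH:8][CH3:1])[O:5]C`: an imine with an isopropenyl group on its carbon C7, and dimethyl ether, whose oxygen O5 bears the methyl carbon C1 and a second methyl group. Sorted by what happens to the bonds, this step stands with steps that start from two molecules, from a public data set, recomputed alike, in which likewise a carbon-nitrogen bond forms, a carbon-oxygen bond forms, a carbon-oxygen bond breaks and a carbon-nitrogen double bond becomes a single bond. The sorting looks at the changing bonds and at which of them share an atom, at nothing beyond in the molecules; the members hold up to 10 non-hydrogen atoms. C7 and N8 are joined by a double bond, C7 carries one hydrogen beside the isopropenyl group, and N8 carries one hydrogen. The isopropenyl group has a methylene end and a methyl group, and its carbon-carbon double bond is separated from the C7-N8 double bond by one single bond. The two methyl groups of the ether are equivalent as drawn, and the labels pick out C1 as the one that is transferred. C1-O5 breaks and C1-N8 forms, which passes this methyl group from oxygen to nitrogen. O5-C7 forms, and C7-N8 drops to a single bond. At the saddle point the reacting atoms C1, N8, C7 and O5 form a ring of four atoms. In the product `C=C(C)[CH:7]([NH:8][CH3:1])[O:5]C`, C7 bears a methoxy group and a methylamino group beside its hydrogen and the isopropenyl group. Both barriers are electronic energies in the gas phase, counted from the separated molecules, on geometries from B3LYP-D3(BJ)/def2-SVP. This step's barrier reads 71.6 kcal/mol at B3LYP-D3(BJ)/def2-SVP and 75.1 kcal/mol at ωB97M-V/def2-TZVP, a move by +3.5 kcal/mol. Over 70 steps of the class, computed alike, that change has a median of +4.3 kcal/mol; its middle eight tenths run from +2.3 kcal/mol to +7.9 kcal/mol: this step lies inside that span. For a next step of this class computed alike, add the class's median to its barrier at B3LYP-D3(BJ)/def2-SVP and allow 3.6 kcal/mol either way for the barrier at ωB97M-V/def2-TZVP: eight of ten or more of the counted steps lay inside. Taken as it is, this step's barrier at B3LYP-D3(BJ)/def2-SVP misses the one at ωB97M-V/def2-TZVP by 3.5 kcal/mol; the class's median added gives a sum of 75.9 kcal/mol, 0.8 kcal/mol away: within the allowance. The 70 steps counted include this step.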